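`C[C:7](C)=[C:9]=O.CC(=O)N(C)[C:2]#[C:3]C(F)(F)F`

Which bonds have to be made, and which broken, among C7, C9, C2 and C3? Read them off the reaction as drawn: `C[C:7](C)=[C:9]=O.CC(=O)N(C)[C:2]#[C:3]C(F)(F)F>>CC(=O)N(C)[C:2]1=[C:3](C(F)(F)F)[C:7](C)(C)[C:9]1=O`. As drawn, from left to right, this step is a [2+2] cycloaddition of a ketene with an alkyne to a cyclobutenone. What do you have on the left? The ketene is a chain of three atoms: C7 is doubly bonded to C9, and C9 is doubly bonded to oxygen. C7 carries two methyl groups. The alkyne has C2 and C3 joined by a triple bond. What sits at its two ends? On C2 you find a nitrogen that bears a methyl group and an acetyl group; on C3 you find a trifluoromethyl group. Now pair the atoms up. C7-C3 forms, joining the carbon with the two methyl groups to the carbon with the trifluoromethyl group. C9-C2 forms, joining the carbon that bears the oxygen to the carbon that bears the nitrogen. Does any atom leave its partner? None does: you have two bonds to form and none to break. C7-C9 drops to a single bond. C2-C3 is drawn triple on the left and double on the right. The four carbons C2, C3, C7 and C9 make up a four-membered ring in the product. The zero of every barrier is the separated molecules; every structure stays as optimised in the gas phase; a solvent model changes the energy alone; barriers are told in electronic energy, at B3LYP-D3(BJ)/def2-SVP. The barrier of this step is 20.0 kcal/mol in the gas phase, 19.5 kcal/mol in a conductor-like polarizable continuum model of acetonitrile: the change of medium shifts the barrier by -0.5 kcal/mol. Among the steps counted for the class, 99 in all, the shift of the barrier has -1.7 kcal/mol as its median and -3.1 kcal/mol to -0.4 kcal/mol as the span of eight in ten; this step is one of the counted; it lies within that span. Where a further step of this class comes in, the barrier in the conductor-like model of acetonitrile is estimated as the one in the gas phase less 1.7 kcal/mol; that estimate has a margin of 1.4 kcal/mol, the farthest that the span runs from its median; the margin takes up the spread of the shift: how near a continuum model comes to a real solvent is another matter; with 1.4 kcal/mol of margin on 1.7 kcal/mol, eight cases of ten share the sign of the shift, while its size runs from -3.1 kcal/mol to -0.4 kcal/mol: which way is settled, how far is not. For the step at hand, 20.0 kcal/mol less 1.7 kcal/mol gives 18.3 kcal/mol, beside 19.5 kcal/mol computed in the conductor-like model of acetonitrile, so that 1.2 kcal/mol lies between the two, inside the margin; without the 1.7 kcal/mol of the rule the gap is 0.5 kcal/mol, the smaller of the two: here the 1.7 kcal/mol takes the estimate further off.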